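The drawn reaction `C=C[N:7]=[N+:5]=[N-:8].CCC/[CH:9]=[CH:4]\C>>C=C[N:7]1[N:5]=[N:8][C@H:4](C)[C@@H:9]1CCC` has a vinyl group on N7, the azide nitrogen at one end of the chain of three, with N5 in the middle and N8 at the other end. On the alkene, C9 carries the propyl group and C4 carries the methyl group, and these two groups stand cis. Two bonds form, N7-C9 and N8-C4, and a ring of five atoms closes. N7-N5 drops to a single bond, and C9-C4 drops to a single bond. The step drawn here, read from left to right, is a 1,3-dipolar cycloaddition of an azide to an alkene.

From these structures, the forecaster reasoned that the azide must bend from its linear shape and that the frontier orbitals of azide and alkene should interact weakly. The forecaster expected the vinyl group on N7 to speed the addition a little, and the alkyl groups on C4 and C9 should slow it. For the overall energy, the forecaster reasoned that the two new bonds should release energy. The forecaster expected the weak nitrogen-nitrogen bonds of the new ring to give back part of that gain. A downhill step was expected all the same.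

Here the level is ωB97M-V/def2-TZVP//B3LYP-D3(BJ)/def2-SVP in the gas phase, energies are told in electronic energy and a barrier is measured from the separated molecules, save where something else is named. The calculation gives the step a 20.2 kcal/mol barrier above the separated molecules, in electronic energy at ωB97M-V/def2-TZVP//B3LYP-D3(BJ)/def2-SVP in the gas phase. The blind forecast of 23.0 kcal/mol for the barrier in electronic energy above the separated molecules at ωB97M-V/def2-TZVP//B3LYP-D3(BJ)/def2-SVP in the gas phase lies 2.8 kcal/mol over the calculated value.

Other kinds of energy describe the same saddle point. Zero-point energy comes first, with a 21.2 kcal/mol barrier above the separated molecules, in electronic energy with zero-point energy at ωB97M-V/def2-TZVP//B3LYP-D3(BJ)/def2-SVP in the gas phase. The enthalpy of activation is the difference in enthalpy between the transition state and the starting molecules. Enthalpy comes next, with a 20.7 kcal/mol barrier above the separated molecules, in enthalpy at ωB97M-V/def2-TZVP//B3LYP-D3(BJ)/def2-SVP in the gas phase. Free energy then brings a 33.8 kcal/mol barrier above the separated molecules, in free energy (harmonic, 1 atm) at ωB97M-V/def2-TZVP//B3LYP-D3(BJ)/def2-SVP in the gas phase. The other standard state gives a 31.9 kcal/mol barrier above the separated molecules, in free energy (harmonic, 1 M) at ωB97M-V/def2-TZVP//B3LYP-D3(BJ)/def2-SVP in the gas phase. The treatment of low modes appears in a 34.4 kcal/mol barrier above the separated molecules, in free energy (low modes after Grimme, 1 atm) at ωB97M-V/def2-TZVP//B3LYP-D3(BJ)/def2-SVP in the gas phase. With that treatment, the other standard state gives a 32.5 kcal/mol barrier above the separated molecules, in free energy (low modes after Grimme, 1 M) at ωB97M-V/def2-TZVP//B3LYP-D3(BJ)/def2-SVP in the gas phase.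

The geometries can stay fixed while the method of the energy changes. On the geometries optimised at B3LYP-D3(BJ)/def2-SVP, the saddle point's and those of the minima on both sides, the barrier in electronic energy above the separated molecules in the gas phase comes to 13.6 kcal/mol at B3LYP-D3(BJ)/def2-SVP, 19.3 kcal/mol at M06-2X/6-311+G(d,p), 16.8 kcal/mol at PBE0-D3(BJ)/def2-TZVP, 18.2 kcal/mol at ωB97X-D/def2-SVP and 20.2 kcal/mol at ωB97M-V/def2-TZVP. With B3LYP-D3(BJ)/def2-SVP as the reference, M06-2X/6-311+G(d,p)//B3LYP-D3(BJ)/def2-SVP gives a barrier, counted from the separated molecules, that is 5.7 kcal/mol higher, in electronic energy in the gas phase. In the same comparison, with B3LYP-D3(BJ)/def2-SVP as the reference, PBE0-D3(BJ)/def2-TZVP//B3LYP-D3(BJ)/def2-SVP gives a barrier, counted from the separated molecules, that is 3.2 kcal/mol higher, in electronic energy in the gas phase. Also, with B3LYP-D3(BJ)/def2-SVP as the reference, ωB97X-D/def2-SVP//B3LYP-D3(BJ)/def2-SVP gives a barrier, counted from the separated molecules, that is 4.6 kcal/mol higher, in electronic energy in the gas phase.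

Continuum solvent comes last. The barrier, counted from the separated molecules, moves by 0.5 kcal/mol on the way from the gas phase into a conductor-like polarizable continuum model of acetonitrile, at B3LYP-D3(BJ)/def2-SVP, in electronic energy: the two values count as about the same. Then, the barrier, counted from the separated molecules, moves by 0.6 kcal/mol on the way from the gas phase into the SMD (solvation model based on density) continuum model of acetonitrile, at B3LYP-D3(BJ)/def2-SVP, in electronic energy: the two values count as about the same. Next, the barrier, counted from the separated molecules, moves by 0.4 kcal/mol on the way from the gas phase into a conductor-like polarizable continuum model of toluene, at B3LYP-D3(BJ)/def2-SVP, in electronic energy: the two values count as about the same. Finally, the barrier, counted from the separated molecules, moves by 0.6 kcal/mol on the way from the gas phase into the SMD (solvation model based on density) continuum model of toluene, at B3LYP-D3(BJ)/def2-SVP, in electronic energy: the two values count as about the same.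

The step leads to the ring drawn on the right. The path ends with a reaction energy that comes to -27.5 kcal/mol between the minima at the two ends of the path, in electronic energy at ωB97M-V/def2-TZVP//B3LYP-D3(BJ)/def2-SVP in the gas phase. The geometry's own method has a reaction energy that comes to -22.9 kcal/mol between the minima at the two ends of the path, in electronic energy at B3LYP-D3(BJ)/def2-SVP in the gas phase. The separated molecules give a reaction energy that comes to -34.1 kcal/mol between the separate, relaxed molecules of the two sides, in electronic energy at ωB97M-V/def2-TZVP//B3LYP-D3(BJ)/def2-SVP in the gas phase. The blind forecast of -19.0 kcal/mol for the reaction energy in electronic energy between the separate, relaxed molecules of the two sides at ωB97M-V/def2-TZVP//B3LYP-D3(BJ)/def2-SVP in the gas phase lies 15.1 kcal/mol over the calculated value.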